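In `N#Cc1c[nH:5][c:1](=[O:8])cn1` the ring nitrogen N5 carries H5 and is bonded to C1, and C1 carries the exocyclic oxygen O8 by a double bond. The other ring neighbour of C1 is a carbon with one hydrogen, and beyond it lies the second ring nitrogen, which bears no hydrogen. A cyano group stands on a ring carbon that is separated from N5 by one further carbon. The second molecule is the small `[OH2:3]`, whose oxygen O3 holds H3.

The step as drawn is `N#Cc1c[nH:5][c:1](=[O:8])cn1.[OH2:3]>>N#Cc1c[n:5][c:1]([OH:8])cn1.[OH2:3]`. The step drawn here, read from left to right, is a tautomerisation by a 1,3-proton shift over one relay molecule. Partner A is `N#Cc1c[nH:5][c:1](=[O:8])cn1`, which bears C1, H5, N5 and O8, and partner B is `[OH2:3]`, which bears O3 and H3.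

Which bonds change? H5 leaves N5 for O3, and H3 leaves O3 for O8. Two bonds form, H5-O3 and O8-H3, and two break, H5-N5 and O3-H3. What stands open is the shape of the saddle point and the height of the climb.

What does the saddle point look like? The optimised structure has a single imaginary frequency of 605i cm-1 and lengths of 1.10 Å for H5-O3 and 1.44 Å for O8-H3 and 1.47 Å for H5-N5 and 1.08 Å for O3-H3 at the transition state. The two bonds that break begin from an H5-N5 distance of 1.04 Å at the reactant end of the path and an O3-H3 distance of 0.98 Å.

By bond order is meant the Wiberg bond order in the IAO basis, by charge the IAO charge. With that in hand, how far has each bond come? For H5, H5-N5 has covered 63% of the way to its product bond order at the transition state, and H5-O3 and H5-N5 are about equally far along at the transition state. For H3, O3-H3 has covered 33% of the way to its product bond order at the transition state, and O3-H3 and O8-H3 are about equally far along at the transition state. Comparing the two hydrogens, at the transition state, O8-H3 is less advanced than H5-N5. Drawn double on the left and single on the right, the carbon-oxygen link is present as C1-O8 with a bond order of 1.40 at the transition state.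

Do the two bonds at each hydrogen move as one along the path? Along the path H5-O3 and H5-N5 change together, and along the path O8-H3 and O3-H3 change together. The path has a single stage. On average the four forming and breaking bonds stand at 48% of their change in bond order at the transition state, and the transition state is central.

What happens to the charge on the two heavy atoms that trade hydrogens? The calculation places a charge of -0.73 e on O3 at the reactant end of the path beside a charge of -0.57 e on O3 at the transition state. For the ring nitrogen the pair is a charge of -0.21 e on N5 at the reactant end of the path and a charge of -0.28 e on N5 at the transition state.

How high is the saddle point? Energies are given in free energy (harmonic, 1 atm) at B3LYP-D3(BJ)/ma-def2-SVP (with p functions on hydrogen) in a conductor-like polarizable continuum model of water and a barrier is counted from the separated molecules, unless something else is named; the geometries were optimised in that medium too. From the calculation comes a barrier that comes to 17.5 kcal/mol above the separated molecules, in free energy (harmonic, 1 atm) at B3LYP-D3(BJ)/ma-def2-SVP (with p functions on hydrogen) in a conductor-like polarizable continuum model of water. Where does the step end? It closes with a 5.9 kcal/mol reaction energy between the separate, relaxed molecules of the two sides, in free energy (harmonic, 1 atm) at B3LYP-D3(BJ)/ma-def2-SVP (with p functions on hydrogen) in a conductor-like polarizable continuum model of water.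

What does it cost, in electronic energy, to bend each partner into shape? The 48.1 kcal/mol of electronic energy to distort partner A, the 6.3 kcal/mol of electronic energy to distort partner B and the electronic interaction energy of -45.9 kcal/mol between them add up to the barrier of 8.5 kcal/mol in electronic energy above the separated molecules at B3LYP-D3(BJ)/ma-def2-SVP (with p functions on hydrogen) in a conductor-like polarizable continuum model of water.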